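Which of all these numbers is really "the barrier" of this step?

Let us go slowly, and start with what sits on the reacting atoms in `C/[CH:3]=[N+:5](/C)[O-:6].C[C:9](C)=[CH:7]C(F)F>>C[C@@H:3]1[N:5](C)[O:6][C:9](C)(C)[C@H:7]1C(F)F`. C3 carries a methyl group and a hydrogen, and a double bond joins it to N5. N5 carries another methyl group and the oxygen O6, with a formal plus charge on nitrogen and a formal minus charge on oxygen. In the other molecule, C7 and C9 share a double bond. C9 carries two methyl groups, while C7 carries a hydrogen and the difluoromethyl group.

As drawn, from left to right, this step is a 1,3-dipolar cycloaddition of a nitrone to an alkene.

The drawing asks for two new bonds, C3-C7 and O6-C9, and they close a five-membered ring of C3, N5, O6, C9 and C7. C3-N5 and C7-C9 each drop to a single bond.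

Before any calculation, what might one say? From the structures one would expect the two methyl groups on C9 to make the new O6-C9 bond costly to form. The forecaster judged the dipole to have no strong activation, with only methyl groups on C3 and N5. The forecaster reasoned that the barrier should lie somewhat above that of a plain nitrone adding to a simple terminal alkene. The forecaster argued that trading two pi bonds for two sigma bonds should run strongly downhill. It expected the fully substituted C9 and the lost conjugation of the dipole to temper that release.

Now we need one reference point: the setting, unless another is named: electronic energy, ωB97M-V/def2-TZVP//B3LYP-D3(BJ)/def2-SVP, the gas phase, with a barrier measured from the separated molecules. On that footing, the saddle point of this step has a barrier that comes to 12.2 kcal/mol above the separated molecules, in electronic energy at ωB97M-V/def2-TZVP//B3LYP-D3(BJ)/def2-SVP in the gas phase. The blind forecast of 15.5 kcal/mol for the barrier in electronic energy above the separated molecules at ωB97M-V/def2-TZVP//B3LYP-D3(BJ)/def2-SVP in the gas phase was 3.3 kcal/mol too high.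

From here on the saddle point stays the same, and only the kind of energy changes. Counting zero-point motion brings us to a barrier that comes to 14.0 kcal/mol above the separated molecules, in electronic energy with zero-point energy at ωB97M-V/def2-TZVP//B3LYP-D3(BJ)/def2-SVP in the gas phase. The enthalpy of activation is the heat content of the saddle point minus that of the separated molecules, with vibrational, rotational and translational energy included. This next kind of energy gives a barrier that comes to 13.0 kcal/mol above the separated molecules, in enthalpy at ωB97M-V/def2-TZVP//B3LYP-D3(BJ)/def2-SVP in the gas phase. Free energy comes next, with a barrier that comes to 28.3 kcal/mol above the separated molecules, in free energy (harmonic, 1 atm) at ωB97M-V/def2-TZVP//B3LYP-D3(BJ)/def2-SVP in the gas phase. The treatment of the low modes is the following choice, and it leads to a barrier that comes to 28.4 kcal/mol above the separated molecules, in free energy (low modes after Grimme, 1 atm) at ωB97M-V/def2-TZVP//B3LYP-D3(BJ)/def2-SVP in the gas phase. The standard state remains, and here the calculation has a barrier that comes to 26.4 kcal/mol above the separated molecules, in free energy (harmonic, 1 M) at ωB97M-V/def2-TZVP//B3LYP-D3(BJ)/def2-SVP in the gas phase. Its counterpart is a barrier that comes to 26.5 kcal/mol above the separated molecules, in free energy (low modes after Grimme, 1 M) at ωB97M-V/def2-TZVP//B3LYP-D3(BJ)/def2-SVP in the gas phase.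

So each of these is the barrier, once you say which kind you mean. Finally, where does the step lead? The path ends with a -24.7 kcal/mol reaction energy between the minima at the two ends of the path, in electronic energy at ωB97M-V/def2-TZVP//B3LYP-D3(BJ)/def2-SVP in the gas phase. The same two ends also show a -18.4 kcal/mol reaction energy between the minima at the two ends of the path, in electronic energy at B3LYP-D3(BJ)/def2-SVP in the gas phase. The separated molecules give a -36.3 kcal/mol reaction energy between the separate, relaxed molecules of the two sides, in electronic energy at ωB97M-V/def2-TZVP//B3LYP-D3(BJ)/def2-SVP in the gas phase. The blind forecast of -27.0 kcal/mol for the reaction energy in electronic energy between the separate, relaxed molecules of the two sides at ωB97M-V/def2-TZVP//B3LYP-D3(BJ)/def2-SVP in the gas phase was 9.3 kcal/mol too high.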